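Read the drawing of `N[C:5](CC[CH3:6])=[O:2]>>N[C:5]1([OH:2])CC[CH2:6]1` group by group: C5 is a carbonyl carbon, double-bonded to O2 and carrying an amino group, and the chain on its other side runs through two methylene groups to C6, the terminal methyl carbon, with H6 as one of its three hydrogens. This is one step, with one molecule going in and one coming out. By its class are meant the steps of two public data sets, computed anew, that share its pattern of bonds formed, broken and changed in order between the same elements. The starting molecule is butanamide, a plain primary amide with an unbranched chain of four carbons, counting C5. The two carbons that matter sit at opposite ends of that chain: C5 at the amide end, C6 at the methyl end. The amino group stays on C5 throughout, and the two methylene groups between C5 and C6 keep their hydrogens. There is no other functional group anywhere in the molecule. Four bonds change in this step. The C6-H6 bond breaks, which takes one hydrogen off the methyl group. The O2-H6 bond forms, which puts that same hydrogen on the carbonyl oxygen. The C6-C5 bond forms, which ties the end of the chain back to the carbonyl carbon. The C5-O2 bond drops to a single bond. At the saddle point the reacting atoms form a ring of four atoms. The product `N[C:5]1([OH:2])CC[CH2:6]1` has what the amide lacks, a cyclobutane ring of four carbons, and its C5 now bears a hydroxyl group beside the amino group, while C6 is a ring methylene.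

Geometries from B3LYP-D3(BJ)/def2-SVP; on them electronic energies in the gas phase, barriers from the minimum at the reactant end of the path. From B3LYP/def2-SVP to B3LYP-D3(BJ)/def2-SVP this step's barrier goes from 87.0 kcal/mol to 86.1 kcal/mol: by -0.9 kcal/mol. In its class, 95 steps computed alike, the same change comes to -0.5 kcal/mol in the median and to between -1.4 kcal/mol and 0.0 kcal/mol in eight of ten: this step lies inside that span. Between B3LYP/def2-SVP and B3LYP-D3(BJ)/def2-SVP the class's median move is small, -0.5 kcal/mol: on a next step of this class computed alike it is the allowance that counts: 0.9 kcal/mol around the barrier at B3LYP/def2-SVP with the median added, as in eight of ten or more of these steps. For this step too the sum came within the allowance: 86.5 kcal/mol, 0.4 kcal/mol from its barrier at B3LYP-D3(BJ)/def2-SVP; without the median added the miss is 0.9 kcal/mol; this step is one of the 95 steps counted.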